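In `C=C/[CH:6]=[N+:8](/C)[O-:1]` the carbon C6 carries a vinyl group and a double bond to N8. N8 holds the formal positive charge and bears a methyl group as well as O1, which holds the formal negative charge. C6 thus has a carbon substituent, while O1 is bonded to N8 alone. In `C[C:9]#[CH:3]` the triple bond runs between C9 and C3. C9 bears a methyl group, and C3 bears a hydrogen.

What can these two molecules do with each other? C6 and O1 must each find one alkyne carbon, and there are two ways to pair them. On the path named substituted carbon at carbon, C6-C9 forms and O1-C3 forms, giving `C=C[C@H:6]1[C:9](C)=[CH:3][O:1][N:8]1C`. On the path named substituted carbon at oxygen, C6-C3 forms and O1-C9 forms, giving `C=C[C@H:6]1[CH:3]=[C:9](C)[O:1][N:8]1C`. Both paths make two new bonds, and in each the reacting atoms form a ring of five atoms at the transition state. In both, C6-N8 drops to a single bond and C9-C3 drops to a double bond.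

Which pairing should have the lower barrier? The forecaster reasoned that the orbitals would lean slightly toward joining O1 to C3 (probably a mistake, as the usual frontier-orbital picture joins O1 to C9), but it thought that the methyl group would polarize the alkyne too little for that to decide. It judged that C6 would be the more encumbered terminus, with its vinyl group and the nitrogen methyl beside it. The forecaster argued that C9 arriving at C6 would put two substituents face to face in the forming bond. It reasoned that pairing C6 with the bare C3 should avoid this and would leave C9 beside oxygen, an atom with no substituent. The forecaster thought that positive character would build on the carbon attacked by oxygen and that the methyl-bearing carbon should carry it well. The forecaster expected that the substituted carbon at oxygen path would have the lower barrier, and it guessed a figure for the gap.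

Now the barriers: energies are given in electronic energy at ωB97M-V/def2-TZVP//B3LYP-D3(BJ)/def2-SVP in the gas phase, unless something else is named, and a barrier is counted from the separated molecules. The blind forecast that the substituted carbon at oxygen path would have the lower barrier holds: the barrier in electronic energy above the separated molecules at ωB97M-V/def2-TZVP//B3LYP-D3(BJ)/def2-SVP in the gas phase on the substituted carbon at oxygen path, 15.1 kcal/mol, is lower than that on the substituted carbon at carbon path, 16.8 kcal/mol. As for the size of the separation, the blind forecast of 2.0 kcal/mol for the gap by which the substituted carbon at oxygen path would lie below the other, both barriers taken in electronic energy above the separated molecules at ωB97M-V/def2-TZVP//B3LYP-D3(BJ)/def2-SVP in the gas phase, came out 0.3 kcal/mol too large, which counts as a hit.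

Where does that leave the two paths? In the calculation, the barrier in electronic energy above the separated molecules at ωB97M-V/def2-TZVP//B3LYP-D3(BJ)/def2-SVP in the gas phase of the substituted carbon at oxygen path lies 1.7 kcal/mol below that of the substituted carbon at carbon path, and the substituted carbon at oxygen path is favoured over the substituted carbon at carbon path, of the paths computed.

How far have the bonds come at each saddle point? By bond order is meant the Wiberg bond order in the IAO basis, at B3LYP-D3(BJ)/def2-SVP. C6-C9 has covered 32% of the way to its product bond order at the transition state of the substituted carbon at carbon path, and O1-C3 has covered 35% of the way to its product bond order. At the transition state of the substituted carbon at carbon path, O1-C3 and C6-C9 are about equally far along. For the other pairing, C6-C3 has covered 35% of the way to its product bond order at the transition state of the substituted carbon at oxygen path, and O1-C9 has covered 30% of the way to its product bond order.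

Where do the two saddle points stand along their paths? The transition state is early in both paths. Set side by side, the two paths are about the same in the mean share of their change in bond order that the two forming bonds have made and the synchronicity, all at the transition state.

What of the two ring products? Between these two rings, the reaction energy in electronic energy between the separate, relaxed molecules of the two sides at ωB97M-V/def2-TZVP//B3LYP-D3(BJ)/def2-SVP in the gas phase on the substituted carbon at oxygen path, -46.3 kcal/mol, is lower than that on the substituted carbon at carbon path, -43.3 kcal/mol.

A second pair of barriers stands beside the first. The barrier in electronic energy above the separated molecules at B3LYP-D3(BJ)/def2-SVP in the gas phase on the substituted carbon at carbon path, 12.8 kcal/mol, is higher than that on the substituted carbon at oxygen path, 11.7 kcal/mol.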